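`C[C:9]#[N+:8][N-:6]/[C:2](C)=[C:10](/F)[CH3:7]`

The left-hand structure carries three methyl groups. One sits on C9, the nitrile carbon, next to N8; one sits on C2, next to N6; and the third, C7, sits on C10 beside a fluorine atom, and it carries H7. N8 bears the formal positive charge and N6 the formal negative charge, and C2 is joined to C10 by a double bond. Counted along the chain from C7 through C10, C2, N6 and N8 to C9, there are six atoms. The reaction as drawn is `C[C:9]#[N+:8][N-:6]/[C:2](C)=[C:10](/F)[CH3:7]>>C/[CH:9]=[N:8]/[N:6]=[C:2](/C)[C:10](F)=[CH2:7]`.

As drawn, from left to right, this step is a [1,6] shift of hydrogen from a methyl group, cis to the dipole on the far carbon of the vinyl group, to the nitrile carbon of an N-vinyl nitrile imine, giving an azine. This shift is one of two rival steps of this nitrile imine, and this calculation does not show it to beat the other, ring closure to a 4H-pyrazole.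

As drawn, H7-C7 breaks and H7-C9 forms. Of the two ends of the chain, C7 is the one that gives up H7 and C9 the one that takes it up. C7-C10 rises to a double bond, C10-C2 drops to a single bond and C2-N6 rises to a double bond. N8-C9 stands as a triple bond on the left and as a double bond on the right. On the right C9 carries the former H7 and its methyl group, C7 is a methylene end on C10, and the fluorine atom stays on C10. The formal charges of the left-hand structure are gone on the right. The drawing fixes which atoms change partners. Heights and places on the path come from the calculation.

From here on, unless something else is named, barriers are counted from the minimum at the reactant end of the path and given in electronic energy, in the gas phase, at B3LYP-D3(BJ)/def2-SVP; the bond orders are of Wiberg's kind, in the IAO basis and the charges are IAO charges.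

Where does the transition state lie? The transition state comes at 52% of the stretch of the path in which the bonds change. The atom to look at there is H7, between C7 and C9. The point at 52% of the stretch of the path in which the bonds change has an electronic energy at B3LYP-D3(BJ)/def2-SVP in the gas phase of 19.8 kcal/mol above the minimum at the reactant end of the path, with 1.38 Å for H7-C9 (bond order 0.43), 1.36 Å for H7-C7 (0.49).

How high is the barrier? The climb comes out as a 19.8 kcal/mol barrier above the minimum at the reactant end of the path, in electronic energy at B3LYP-D3(BJ)/def2-SVP in the gas phase. Beside it stands a 22.3 kcal/mol barrier above the minimum at the reactant end of the path, in electronic energy at ωB97M-V/def2-TZVP//B3LYP-D3(BJ)/def2-SVP in the gas phase.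

How far have the two bonds to H7 changed at the transition state, counted in bond order? At the transition state the two forming and breaking bonds stand, on average, at 48% of their change in bond order; under 40% counts as early and over 60% as late, so it is central; the per cent of the stretch measures something else, the place on the way. Along the path the bonds change in one stage.

Then the atom to watch is again H7, with its two bonds to C9 and C7. The point at 97% of the stretch of the path in which the bonds change has an electronic energy at B3LYP-D3(BJ)/def2-SVP in the gas phase of 5.1 kcal/mol above the minimum at the reactant end of the path, with 1.10 Å for H7-C9 (bond order 0.87), 2.02 Å for H7-C7 (0.04). From the point at 97% of that stretch the energy has 28.7 kcal/mol yet to fall to the minimum at the product end of the path. The calculation gives a reaction energy that comes to -23.6 kcal/mol between the minima at the two ends of the path, in electronic energy at B3LYP-D3(BJ)/def2-SVP in the gas phase.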